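How far does the barrier of a step like this one shift between two kinds of calculation, and what should I allow for on the next step of its kind?

Start with the groups on and next to the reacting atoms, which the drawing shows: `[H]/N=C1/N[CH:4](C)[CH:1]1/[C-:8]=[O+:7]\[H]>>[H]/N=C1/N[CH:4](C)[C:8]([OH:7])=[CH:1]1`.

The steps of one class all share one pattern of changing bonds between the same elements; in this step a carbon-carbon bond forms, a carbon-carbon bond breaks, a carbon-carbon single bond becomes a double bond and a carbon-oxygen double bond becomes a single bond; the members are steps that start from one molecule, taken from a public data set and computed anew. The class takes in which changing bonds share an atom and leaves out all else in a structure; in size the members go up to 10 non-hydrogen atoms.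

The reactant is built on a four-membered ring of C1, C4, a ring nitrogen bearing a hydrogen, and a ring carbon bearing an imino group. C4 carries a hydrogen, a methyl group and that ring nitrogen. C1 carries a hydrogen, has the imino carbon as its neighbour in the ring, and holds C8 outside the ring. C8 has no hydrogen and a formal negative charge. It is double-bonded to O7, which bears a hydrogen and a formal positive charge.

In the step C4-C8 forms and C4-C1 breaks, while C8-O7 drops to a single bond and C8-C1 rises to a double bond. At the saddle point C1, C4 and C8 form a three-membered ring, and O7 lies outside it. The product has a five-membered ring that takes in C8, which now bears a hydroxyl group, and both formal charges are gone.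

The geometries come from B3LYP-D3(BJ)/def2-SVP; the barriers, electronic energies in the gas phase, count from the minimum at the reactant end of the path. This step's barrier reads 21.2 kcal/mol at M06-2X/def2-TZVP and 21.9 kcal/mol at ωB97M-V/def2-TZVP, a move by +0.7 kcal/mol. Among the 62 steps of its class computed alike the median move is +1.8 kcal/mol; between +1.2 kcal/mol and +3.1 kcal/mol lie eight of ten: this step lies under the lower end of that span. With the median of the class added, the barrier at M06-2X/def2-TZVP met the one at ωB97M-V/def2-TZVP within 1.3 kcal/mol in eight of ten or more of the counted steps; the same sum and allowance serve for a next step computed alike. This step itself: 21.2 kcal/mol at M06-2X/def2-TZVP against 21.9 kcal/mol at ωB97M-V/def2-TZVP, 0.7 kcal/mol apart; with the median added 23.0 kcal/mol, 1.1 kcal/mol apart: within the allowance; here the barrier at M06-2X/def2-TZVP taken as it is lies nearer than the sum; the allowance is the greater distance from the median to an end of the span, so a step past the end nearer the median may still lie within it. This step is one of the 62 steps counted.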